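The forecaster thought at once of an intramolecular addition in which one double bond of the cumulated unit would add across the alkene. What the drawn structures show is this. In `N=[C:3]=[N:5]C/[CH:6]=[CH:7]\N` a single methylene group joins N5 to C6, C7 carries an amino group, and C3 stands between two nitrogen atoms. In `[H]/N=[C:3]1/[N:5]2C[CH:6]2[CH:7]1N` C7-C3 forms and C6-N5 forms, so a four-membered ring and a three-membered ring share the edge between N5 and C6, and C3 keeps a double bond to the outer nitrogen.

The forecaster reasoned that the amino group would push electron density into the alkene, but mistook C7 for the nucleophilic end, which in this enamine is C6. It reasoned that C3 would be the electrophilic site of the cumulated unit. The C7-C3 contact was therefore expected to be the tighter of the two at the saddle point. The forecaster thought that C6-N5 would have no such help from charge, and that this distance should stay the longer one. The forecaster judged that the fused bicyclic product would be costly to build and that no new conjugation would pay for the conjugation given up. It reasoned that the transition state should then lie toward the product side, and that the tether would force compression into it. A high barrier and a late transition state were expected.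

The geometry of the saddle point comes before any energy. The reacting atoms form a ring of four atoms there, and the stationary point has a single imaginary frequency of 647i cm-1. The optimised structure has C7-C3 measuring 1.73 Å at the transition state, set against C7-C3 measuring 1.55 Å at the product end of the path. On this distance, the blind forecast of 1.90 Å for C7-C3 at the transition state came out 0.17 Å too long. The other closing contact appears with C6-N5 measuring 2.11 Å, and the same pair of atoms ends with C6-N5 measuring 1.52 Å at the product end of the path. The blind forecast of 2.10 Å for C6-N5 at the transition state came out 0.01 Å too short, which counts as a hit.

Lengths say where the atoms are; how much bonding has developed is a separate question. In what comes next, by bond order is meant the Wiberg bond order in the IAO basis, by charge the IAO charge, at B3LYP-D3(BJ)/def2-SVP. Among the forming bonds, the bond order of C6-N5 at the transition state, 0.32, is smaller than that of C7-C3, 0.65. Expressed as progress, C7-C3 stands at 70% of its change in bond order at the transition state, whereas C6-N5 stands at 34% of its change in bond order. The other two edges of the ring show a C7-C6 bond order of 1.18 and an N5-C3 bond order of 1.39. The motion across the saddle point can be divided between the forming bonds as well: of the stretching of the two forming bonds in the imaginary mode, C7-C3 makes up 78%. As for the course of the reaction, the path runs in one stage, and along the path C6-N5 lags behind C7-C3. The analysis also assigns a synchronicity of 0.66 at the transition state.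

Where the saddle point stands between the two minima is read from the mean progress: on average the two forming bonds stand at 52% of their change in bond order at the transition state. Regarding its position, the blind forecast that the transition state would be late does not hold: this is a central transition state.

The energies remain. For these, the level is ωB97M-V/def2-TZVP//B3LYP-D3(BJ)/def2-SVP in the gas phase and the energies are given in electronic energy, unless something else is named; a barrier is counted from the minimum at the reactant end of the path. The two minima are separated by a reaction energy in electronic energy between the minima at the two ends of the path at ωB97M-V/def2-TZVP//B3LYP-D3(BJ)/def2-SVP in the gas phase that comes to 24.6 kcal/mol. For the climb to the saddle point the calculation finds a 64.4 kcal/mol barrier in electronic energy above the minimum at the reactant end of the path at ωB97M-V/def2-TZVP//B3LYP-D3(BJ)/def2-SVP in the gas phase. Here the blind forecast of 45.0 kcal/mol for the barrier in electronic energy above the minimum at the reactant end of the path at ωB97M-V/def2-TZVP//B3LYP-D3(BJ)/def2-SVP in the gas phase came out 19.4 kcal/mol too low.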